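`CCO[C:7]1=[CH:9][CH:3]=[CH:5][C:2](C)(C)[S:1]1>>CCO[C:7](/[CH:9]=[CH:3]\[CH:5]=[C:2](C)C)=[S:1]`

`C[C:2]1(C)[CH:5]=[CH:3][CH:9]=[C:7](c2cccc(F)c2)[S:1]1>>C[C:2](C)=[CH:5]/[CH:3]=[CH:9]\[C:7](c1cccc(F)c1)=[S:1]`

The two reactions shown share their class: either one, taken from left to right as drawn, is a six-electron ring opening of a 2H-thiopyran, in which the bond from sulfur to the saturated ring carbon breaks, to an open-chain thiocarbonyl compound with a cis middle double bond.

The single change between the two structures is the group on C7: an ethoxy group, bound through its oxygen, in the ethoxy member, and a 3-fluorophenyl group, bound through a ring carbon and bearing its fluorine at a meta position, in the 3-fluorophenyl member. The left-hand side of each reaction is a six-membered ring of S1, C2, C5, C3, C9 and C7. In it, S1 is joined by single bonds to C2, which carries two methyl groups, and to C7, while C5-C3 and C9-C7 are double bonds. The right-hand side of each reaction is an open chain that runs from C2 through C5, C3, C9 and C7 to S1, with the sulfur as a terminal thiocarbonyl atom. In both members, S1-C2 breaks and no new pair of atoms is joined. S1-C7 rises to a double bond, as do C2-C5 and C3-C9. C5-C3 and C9-C7 each drop to a single bond. The changed group sits directly on C7 on both sides, and C7 is an atom whose bonds change. On the left-hand side, that atom is a ring carbon next to S1; on the right-hand side, it is the thiocarbonyl carbon. C2 is two bonds from C7 on the left-hand side, through S1.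

Structures are not part of the comparison: reactants and products are those optimised at B3LYP-D3(BJ)/def2-SVP for both levels; lower means further towards the negative; at 1.0 kcal/mol or less apart, two reaction energies are too close to call; only the level changes; the reaction energies stay electronic and in the gas phase; either member's reaction energy is a difference between the reactant and the product, each at its lowest located minimum: right-hand side less left-hand side.

The ethoxy member's reaction energy at B3LYP-D3(BJ)/def2-SVP amounts to -1.3 kcal/mol, the 3-fluorophenyl member's to 13.7 kcal/mol: the ethoxy member is lower in reaction energy by 15.0 kcal/mol.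

For the reaction energy at B3LYP-D3(BJ)/def2-TZVP the calculation returns -0.9 kcal/mol for the ethoxy member and 13.5 kcal/mol for the 3-fluorophenyl member: a difference of 14.4 kcal/mol, and the ethoxy member lies lower.

The 3-fluorophenyl member's reaction energy less the ethoxy member's equals the energy of an exchange on paper, in which the 3-fluorophenyl member's reaction runs forwards and the ethoxy member's backwards.

The step from B3LYP-D3(BJ)/def2-SVP to B3LYP-D3(BJ)/def2-TZVP changes the reaction energy of the ethoxy member by +0.4 kcal/mol and that of the 3-fluorophenyl member by -0.2 kcal/mol; that takes the difference from +15.0 kcal/mol to +14.4 kcal/mol: a change of 0.6 kcal/mol.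

In this class, where 263 pairs of 242 reactions are counted, by size, reaction energies shift by 0.6 kcal/mol in the median and differences change by 0.4 kcal/mol; eight in ten differences change by no more than 0.7 kcal/mol; ranking is possible at B3LYP-D3(BJ)/def2-SVP for 222 pairs: at B3LYP-D3(BJ)/def2-TZVP the ranking comes out the same in 216, opposite in none, too close to call in 6; the pairs counted for the class include this pair.

Looking ahead to the next pair of this class, take the difference at B3LYP-D3(BJ)/def2-TZVP to be its value at B3LYP-D3(BJ)/def2-SVP: within 0.7 kcal/mol of that value eight times out of ten; the lower member stays the lower in 216 of 222 pairs that can be ranked; for a single reaction energy the median shift is 0.6 kcal/mol: above a difference's 0.4 kcal/mol, yet under twice that; whether either level is right in itself, these counts do not say.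

For this pair the rule is off by 0.6 kcal/mol, a miss within the 0.7 kcal/mol that covers eight pairs in ten; at B3LYP-D3(BJ)/def2-SVP as at B3LYP-D3(BJ)/def2-TZVP, the lower reaction energy belongs to the ethoxy member.

How often such an estimate holds was counted on some computed cases of the class; for further cases it may hold less often.

With the geometries unchanged, a better level, ωB97M-V/def2-TZVP, gives reaction energies of +5.5 kcal/mol for the ethoxy member and +20.3 kcal/mol for the 3-fluorophenyl member. In electronic energy the step for the ethoxy member is therefore uphill, not downhill.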